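Two bonds have to be made in `C(Oc1c(cc(cc1)C[CH:4]=[CH2:6])OC)(/C=C/c1ccc(cc1)Cl)=O.C1CCCC([C:8]#[N+:1][O-:3])C1>>c1(c(cc(cc1)C[C@H:4]1[O:3][N:1]=[C:8]([CH2:6]1)C1CCCCC1)OC)OC(=O)/C=C/c1ccc(cc1)Cl`: C6-C8 and C4-O3. No bond has to break outright. C6-C4 becomes a single bond, and C8-N1 drops to a double bond. This is a cycloaddition of a nitrile oxide to a terminal alkene.

Now the groups on the reacting atoms. C6 is the methylene end of the alkene and carries two hydrogens. C4 carries one hydrogen and a methylene link to the benzene ring, which also holds a methoxy group and the ester group. The ester arm has a second carbon-carbon double bond, and the reaction as drawn leaves it alone. On the other partner, C8 carries the cyclohexyl ring and is joined to N1, and N1 is joined to O3. N1 has a formal plus charge and O3 a formal minus charge; in the product both are neutral. The product carries a new five-membered ring. Behind both geometries and energies stands the neural network potential OrbMol v2. The potential was trained to match ωB97M-V with def2-TZVPD. A small network trained on like steps at the potential's target DFT level corrected geometries and energies alike.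

The drawing leaves several things open. How far apart are the reacting atoms at the transition state? Have the two new bonds come along evenly? The optimised structure has 2.19 Å for C6-C8 and 2.25 Å for C4-O3 in the transition state. The new ring, for comparison, has C6-C8 at 1.51 Å at the end of the path and C4-O3 at 1.45 Å at the product end.

Lengths are one measure and bond orders another. As a yardstick, bond orders (Wiberg) and charges are those of GFN2-xTB. The two new bonds come out with a bond order of 0.27 for C6-C8 at the transition state and a bond order of 0.20 for C4-O3. The alkene bond and the carbon-nitrogen and nitrogen-oxygen bonds come out with a bond order of 1.69 for C6-C4, a bond order of 2.12 for C8-N1 and a bond order of 1.35 for N1-O3.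

Which partner gives electrons to the other? In the calculation, the substrate has given up electron density at the saddle point, and the cyclohexyl nitrile oxide has taken up electron density at the saddle point.

How large is the barrier, and where does the step finish? For this step, values are gas-phase electronic energy, measured from the separate molecules. The calculation arrives at a barrier of 7.1 kcal/mol. Overall, the step comes out with a -53.7 kcal/mol reaction energy, between the separate, relaxed molecules of both sides. The barrier is that of a single starting conformer.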